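The forecaster saw the two drawn structures, the list of bonds that change, and the kind of energy that was asked for. It saw no length, no bond order and no energy from the calculation.

What do the structures say? The reactant is `C[C@H:3](O)[C:4](=O)[N:2]=[C:9](N)N` and the product is `C[C@H:3](O)[C:9](N)(N)[N:2]=[C:4]=O`. C3 carries a methyl group and a hydroxyl group. In the reactant it is attached to the carbonyl carbon C4, which is joined through N2 to C9, the carbon with the two amino groups. In the product C3 is attached to C9, and N2 and C4 belong to an isocyanate group. C3-C4 breaks and C3-C9 forms. The reacting atoms C3, C4, N2 and C9 make a ring of four atoms at the transition state.

How would such a step run? The forecaster pictured a shift of C3 from C4 to C9 across N2 in a single event. It reasoned that C3 would be bridged between both carbons with a partial bond to each. The forecaster argued that a saturated carbon would have only a single orbital to serve both ends at once, and that this should work badly in so small a ring. The forecaster therefore expected a very high barrier. It thought that the amino groups and the hydroxyl group might help a little, and that the loss of conjugation in the acylguanidine should push the barrier up further.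

Where would the migrating carbon stand? The forecaster reasoned that C3 should be almost equally distant from C4 and C9, since it would have to bridge N2. Both contacts were expected to be long, with the forming one guessed slightly longer than the breaking one. From such even partial bonds the forecaster inferred that the transition state should lie in the middle of the path.

Now the geometry of the optimised saddle point, which has a single imaginary frequency of 566i cm-1. The new contact comes out as C3-C9 measuring 2.29 Å at the transition state, against C3-C9 measuring 1.56 Å at the product end of the path. On that distance, the blind forecast of 2.20 Å for C3-C9 at the transition state came out 0.09 Å too short, which counts as a hit.

The old bond starts as C3-C4 measuring 1.54 Å at the reactant end of the path, and the saddle point shows C3-C4 measuring 2.29 Å at the transition state. The forecast of 2.15 Å for C3-C4 came out 0.14 Å too short, which counts as a hit.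

How far have the bonds come? A convention is needed here: by bond order is meant the Wiberg bond order in the IAO basis, by charge the IAO charge, at B3LYP-D3(BJ)/def2-SVP. The saddle point has C3-C9 with a bond order of 0.27 at the transition state and C3-C4 with a bond order of 0.25. In terms of progress, C3-C9 has made 29% of its change in bond order, while C3-C4 has made 73% of its change in bond order. The two bonds of N2 appear as C4-N2 with a bond order of 1.61 and C9-N2 with a bond order of 1.02. For the pair at C3, on average the two forming and breaking bonds stand at 51% of their change in bond order. As to the place of the saddle point on the path, the blind forecast that the transition state would be central holds: the saddle point is central.

How high is the climb? The convention for energies: unless something else is named, an energy here is an electronic energy at ωB97M-V/def2-TZVP on geometries from B3LYP-D3(BJ)/def2-SVP in the gas phase, and a barrier is counted from the minimum at the reactant end of the path. The two ends of the path are separated by a 3.1 kcal/mol reaction energy in electronic energy between the minima at the two ends of the path at ωB97M-V/def2-TZVP//B3LYP-D3(BJ)/def2-SVP in the gas phase. For the shift of C3 the calculation finds a barrier in electronic energy above the minimum at the reactant end of the path at ωB97M-V/def2-TZVP//B3LYP-D3(BJ)/def2-SVP in the gas phase that comes to 63.8 kcal/mol. Against this number, the blind forecast of 62.0 kcal/mol for the barrier in electronic energy above the minimum at the reactant end of the path at ωB97M-V/def2-TZVP//B3LYP-D3(BJ)/def2-SVP in the gas phase came out 1.8 kcal/mol too low, which counts as a hit.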